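The forecaster had the two drawn reactants, the drawn product, the bonds that change, and the method. It had no geometry and no energy from the calculation.

What do the drawings hold? Partner A is `[CH:4]#[N+:2][O-:6]`, which bears N2, C4 and O6, and partner B is `CO/[CH:1]=[CH:5]/[N+](=O)[O-]`, which bears C1 and C5. In partner A the three labelled atoms stand in a row, with a formal positive charge on N2 and a formal negative charge on O6. In partner B the carbon C1 bears the methoxy group and the carbon C5 bears the nitro group. The product is a ring of five atoms. To reach it, C4-C5 forms and O6-C1 forms. The product drawing also has a double bond between N2 and C4 and a single bond between C5 and C1.

How did the forecaster come to its two lengths? The forecaster reasoned, mistakenly, that C4 would be the nucleophilic end of partner A and that C5 would be ready to receive it; in fact the nucleophilic end of a nitrile oxide is the oxygen, and the electrophilic carbon of partner B is C1. From its mistaken premise, the forecaster reasoned that the main orbital interaction should lie between C4 and C5. The carbon-carbon contact was therefore expected to be the tighter one at the saddle point. To the forecaster, on the same premise, C1 should be slower to accept O6, and it thought that a forming carbon-oxygen bond would be long in any case.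

How did it place the transition state on the way to the product? The forecaster argued that both new bonds would still be long against their final single-bond lengths. It expected the cycloaddition to release energy, and it concluded that the saddle point should come early.

How did it reach the barrier? The forecaster thought that the methoxy group and the nitro group would work in the same direction. It expected this to ease the reaction, and it assumed that bringing two molecules into one would add a cost in free energy.

Now the computed geometry, beginning with the carbon-carbon contact. The optimised saddle point, where the reacting atoms make a ring of five, has C4-C5 at 2.16 Å at the transition state. The forecast of 2.15 Å for C4-C5 came out 0.01 Å too short, which counts as a hit. The same bond ends as C4-C5 at 1.50 Å at the product end of the path.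

The carbon-oxygen contact comes next. Here the calculation finds O6-C1 at 2.38 Å at the transition state. On this length, the forecast of 2.45 Å for O6-C1 came out 0.07 Å too long, which counts as a hit. In the finished ring the bond stands as O6-C1 at 1.44 Å at the product end of the path.

How far have the bonds come at the saddle point? A convention is needed here: bond orders are Wiberg bond orders in the IAO basis and charges are IAO charges, at B3LYP-D3(BJ)/def2-SVP. By that count, C4-C5 has made 31% of its change in bond order at the transition state, and O6-C1 has made 21% of its change in bond order. Over the pair, the two forming bonds have made 26% of their change in bond order on average. As to the place of the saddle point on the path, the blind forecast that the transition state would be early holds: the saddle point is early.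

What does it cost to bring the two molecules into that shape? For everything that comes now, energies are given in free energy (low modes after Grimme, 1 atm) at B3LYP-D3(BJ)/def2-TZVP//B3LYP-D3(BJ)/def2-SVP in the gas phase, unless something else is named, and a barrier is counted from the separated molecules. The split of the electronic barrier is this: the 19.0 kcal/mol of electronic energy to distort partner A, the 6.9 kcal/mol of electronic energy to distort partner B and the electronic interaction energy of -16.7 kcal/mol between them add up to the barrier of 9.2 kcal/mol in electronic energy above the separated molecules at B3LYP-D3(BJ)/def2-SVP in the gas phase.

What is left at the end of the reaction? Between the two sides the calculation gives a -19.7 kcal/mol reaction energy in free energy (low modes after Grimme, 1 atm) between the separate, relaxed molecules of the two sides at B3LYP-D3(BJ)/def2-TZVP//B3LYP-D3(BJ)/def2-SVP in the gas phase.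

How high is the climb itself? The computed path has a barrier of 23.5 kcal/mol in free energy (low modes after Grimme, 1 atm) above the separated molecules at B3LYP-D3(BJ)/def2-TZVP//B3LYP-D3(BJ)/def2-SVP in the gas phase. The blind forecast of 20.0 kcal/mol for the barrier in free energy (low modes after Grimme, 1 atm) above the separated molecules at B3LYP-D3(BJ)/def2-TZVP//B3LYP-D3(BJ)/def2-SVP in the gas phase came out 3.5 kcal/mol too low. For steps of this kind the more reliable ωB97M-V/def2-TZVP puts the reaction energy about 12 kcal/mol lower than B3LYP-D3(BJ)/def2-TZVP does, which would make it about -32 kcal/mol in free energy for this step.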